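I start from the drawing. `COC(=O)C[S@:2](=O)[O:5][CH2:6][C:8]#[CH:7]>>COC(=O)C[S@@:2](=O)([CH:7]=[C:8]=[CH2:6])=[O:5]`. On the left, S2 carries three things: a methylene group that leads on to the methyl ester, one oxo oxygen, and O5. O5 is bonded to C6. C6 is a methylene carbon with two hydrogens, and it is joined to C8. C8 is an alkyne carbon, and its triple bond runs to C7, the terminal carbon with one hydrogen. I have a chain of five atoms: S2, O5, C6, C8, C7.

On the right, S2 holds the same methylene group and the same oxo oxygen, and O5 is bonded to sulfur alone. C7 is bonded to S2. C7, C8 and C6 are joined by two double bonds, with C6 as a terminal methylene. I read the two sides against each other. C7-S2 forms. C6-O5 breaks. C8-C6 rises to a double bond. O5-S2 rises to a double bond. C7-C8 is drawn triple on the left and double on the right.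

The step drawn here, read from left to right, is a [2,3] rearrangement of a propargyl sulfinate to an allenyl sulfone.

I settle on two bonds to follow: C7-S2 and C6-O5. The bond orders are of Wiberg's kind, in the IAO basis. Unless something else is named, an energy here is an electronic energy at B3LYP-D3(BJ)/def2-SVP in the gas phase and a barrier is counted from the minimum at the reactant end of the path.

I look at C7-S2 and C6-O5 on the path. 25% of the way along the stretch of the path in which the bonds change, the electronic energy at B3LYP-D3(BJ)/def2-SVP in the gas phase lies 30.2 kcal/mol above the minimum at the reactant end of the path; C7-S2 measures 2.24 Å (bond order 0.26), C6-O5 measures 1.50 Å (0.85).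

Where does the transition state lie? The transition state is reached at 49% of the stretch of the path in which the bonds change.

How high does it stand? In the calculation the climb comes out as a 35.2 kcal/mol barrier above the minimum at the reactant end of the path, in electronic energy at B3LYP-D3(BJ)/def2-SVP in the gas phase. Beside it stands a 30.1 kcal/mol barrier above the minimum at the reactant end of the path, in electronic energy at ωB97M-V/def2-TZVP//B3LYP-D3(BJ)/def2-SVP in the gas phase.

Is the transition state early, central or late? Early or late is judged here by the bond orders: on average the two forming and breaking bonds have come 55% of their way at the transition state (early under 40%, late over 60%), which makes it central; the place on the way, in per cent of the stretch, is a second measure.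

Do C7-S2 and C6-O5 change together or one after the other? Along the path C6-O5 lags behind C7-S2.

At what point does each of them reach the middle of its change? C7-S2 reaches half of its change at 33% of the stretch of the path in which the bonds change, and C6-O5 reaches half of its change at 61% of that stretch.

For the profile as a whole, the path runs in one stage.

I stay with C7-S2 and C6-O5 and go past the transition state. 99% of the way along the stretch of the path in which the bonds change, the electronic energy at B3LYP-D3(BJ)/def2-SVP in the gas phase lies 14.6 kcal/mol above the minimum at the reactant end of the path; C7-S2 measures 1.85 Å (bond order 0.72), C6-O5 measures 2.46 Å (0.05). The point at 99% of that stretch is not the path's end: its energy stands 16.5 kcal/mol above the minimum at the product end of the path. The step comes out with a -1.9 kcal/mol reaction energy between the minima at the two ends of the path, in electronic energy at B3LYP-D3(BJ)/def2-SVP in the gas phase. A basis as small as def2-SVP describes oxidised sulfur poorly. On the same geometries the more reliable ωB97M-V/def2-TZVP gives this step a reaction energy of -14.1 kcal/mol.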